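`CC(C)(C)O[C@H:1]1[CH:4]=[C:3](C)[O:8]1`

In this case the groups on the reacting atoms can be read straight from the drawing. C1 bears a tert-butoxy group, attached through its oxygen, and one hydrogen, and it is drawn as a stereocentre. C3 bears a methyl group. C4 stands between C1 and C3 and bears one hydrogen, while O8 carries no substituent and is joined to C1 and C3 alone. The reactant holds a four-membered ring of three carbons and one oxygen. The reaction as drawn is `CC(C)(C)O[C@H:1]1[CH:4]=[C:3](C)[O:8]1>>CC(C)(C)O/[CH:1]=[CH:4]/[C:3](C)=[O:8]`. The step drawn here, read from left to right, is a four-electron ring opening of a 2H-oxete. The product holds no ring, and the tert-butoxy group and the methyl group stand on the same carbons as in the reactant. Comparing the two drawings, O8-C1 breaks. O8-C3 rises to a double bond, and C4-C1 rises to a double bond. C3-C4 drops to a single bond. Of the four bonds named, one breaks, three change their order, and none forms as a new link between atoms.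

The drawings leave the path itself open: where the transition state lies, how high the barrier is, and in how many stages the bonds change. Two conventions apply from here on. For the bonds, by bond order is meant the Wiberg bond order in the IAO basis, by charge the IAO charge. For the energies, energies are given in electronic energy at B3LYP-D3(BJ)/def2-SVP in the gas phase, unless something else is named, and a barrier is counted from the minimum at the reactant end of the path.

Take O8-C1, the ring bond that joins the oxygen to the carbon bearing the tert-butoxy group: 48% into the stretch of the path in which the bonds change, the electronic energy at B3LYP-D3(BJ)/def2-SVP in the gas phase stands at 10.1 kcal/mol above the minimum at the reactant end of the path; O8-C1 is 1.93 Å long (bond order 0.48). Where on the path does O8-C1 reach the middle of its change? O8-C1 reaches half of its change at 52% of the stretch of the path in which the bonds change. Where does the transition state lie? The transition state comes at 54% of that stretch. And what kind of transition state is it? Judged by how far the bond changes have come, the transition state is central. How high is the barrier? The calculation finds a barrier in electronic energy above the minimum at the reactant end of the path at B3LYP-D3(BJ)/def2-SVP in the gas phase that comes to 10.2 kcal/mol. Right beside that comes a barrier in electronic energy above the minimum at the reactant end of the path at ωB97M-V/def2-TZVP//B3LYP-D3(BJ)/def2-SVP in the gas phase that comes to 12.6 kcal/mol. In how many stages do the bonds change? Along the path the bonds change in one stage.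

Then O8-C1 is the bond to read once more: 95% into the stretch of the path in which the bonds change, the electronic energy at B3LYP-D3(BJ)/def2-SVP in the gas phase stands at 2.2 kcal/mol above the minimum at the reactant end of the path; O8-C1 is 2.27 Å long (bond order 0.12). The point at 95% of that stretch is not the path's end: its energy stands 32.5 kcal/mol above the minimum at the product end of the path. The step comes out with a -30.3 kcal/mol reaction energy in electronic energy between the minima at the two ends of the path at B3LYP-D3(BJ)/def2-SVP in the gas phase.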